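What could the forecaster see? Only the drawn structures, the list of bonds that change, the method and the question. No energy, no distance, no bond order. I start from the same place.

The reactant is `C[C:9](/[CH:8]=[C:7](\N)O)=[CH:3]\N`. I read it as a chain of four carbons, from C3 through C9 and C8 to C7. C3 bears an amino group. C9 bears a methyl group. C7 bears an amino group and a hydroxy group. The product is `C[C:9]1=[CH:8][C:7](N)(O)[CH:3]1N`. Here C7 is joined to C3, so a ring of four carbons has closed. I commit to the bookkeeping. C7-C3 forms. C7-C8 drops to a single bond. C9-C8 rises to a double bond. C9-C3 drops to a single bond. Nothing breaks outright.

Now the forecaster's reasoning. The forecaster pictured a thermal ring closure of a diene, in which the two end carbons twist toward each other. It reasoned that such a closure costs energy, since a flat conjugated chain gives way to a small ring. The forecaster thought the substituents would give no help, since both ends carry donor groups and no polar route should open cheaply. It reasoned that the amino and hydroxy groups would lose their conjugation once the end carbons pyramidalize. The forecaster concluded that the barrier should be that of an ordinary closure of this kind plus a penalty for the lost conjugation. The forecaster argued that the lost conjugation would also make the step more endothermic. It inferred that the transition state should be late and that the forming bond should already be rather short there.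

Now I take the questions one at a time. I start with the geometry, at the forming bond. The calculation gives a C7-C3 distance of 2.15 Å at the transition state. On this distance: the forecast of 2.15 Å for C7-C3 was exactly right, which counts as a hit. For scale, the calculation gives a C7-C3 distance of 1.59 Å at the product end of the path.

Next, how high is the climb? I need a convention for that: unless something else is named, an energy here is an electronic energy at ωB97M-V/def2-TZVP on geometries from B3LYP-D3(BJ)/def2-SVP in the gas phase, and a barrier is counted from the minimum at the reactant end of the path. The calculation then gives a barrier of 37.2 kcal/mol in electronic energy above the minimum at the reactant end of the path at ωB97M-V/def2-TZVP//B3LYP-D3(BJ)/def2-SVP in the gas phase. On the barrier: the blind forecast of 38.0 kcal/mol for the barrier in electronic energy above the minimum at the reactant end of the path at ωB97M-V/def2-TZVP//B3LYP-D3(BJ)/def2-SVP in the gas phase was 0.8 kcal/mol too high, which counts as a hit. I also note the other end of the path, where the calculation gives a reaction energy in electronic energy between the minima at the two ends of the path at ωB97M-V/def2-TZVP//B3LYP-D3(BJ)/def2-SVP in the gas phase that comes to 9.6 kcal/mol.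

Then the electrons. A word on definitions: the bond orders are of Wiberg's kind, in the IAO basis and the charges are IAO charges, at B3LYP-D3(BJ)/def2-SVP. For the new bond the calculation gives a bond order of 0.44 for C7-C3 at the transition state. The two outer bonds of the old chain show a bond order of 1.24 for C7-C8 and a bond order of 1.25 for C9-C3. The middle bond shows a bond order of 1.55 for C9-C8. As for the course of the path, the path runs in one stage. How far along is the new bond? By the calculation, C7-C3 has made 47% of its change in bond order at the transition state. On the position of the saddle point: the blind forecast that the transition state would be late does not hold: the saddle point is central.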